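The bonds to be made and broken are read from `Cl[C:8]1=[CH:11][CH:1]=[CH:13][CH2:4][CH2:7]1.O=C1OC(=O)[CH:2]=[CH:12]1>>Cl[c:8]1[cH:11][cH:1][cH:13][cH:4][cH:7]1.O=C1OC(=O)[CH2:2][CH2:12]1`: H4-C12 and H7-C2 form, H4-C4 and C7-H7 break. The step drawn here, read from left to right, is a transfer of two hydrogens from a dihydroarene to an alkene, drawn as one step. The molecule that gives up the hydrogens is a six-membered carbon ring with one chlorine, bound to C8. Round the ring, C8 is doubly bonded to C11, C11 singly to C1, C1 doubly to C13, C13 singly to C4, C4 singly to C7, and C7 singly back to C8. The double bonds C8-C11 and C1-C13 are thus conjugated through C11-C1. C4 and C7 are the two saturated ring carbons, each a methylene group, and they are neighbours, so the two hydrogens that leave stand on adjacent atoms: H4 on C4 and H7 on C7. C7 is also bonded to the chlorine-bearing C8, whereas C4 is bonded to C13, which bears one hydrogen. The other molecule is maleic anhydride, a five-membered ring of four carbons and one oxygen. Its alkene carbons are C2 and C12, joined by a double bond. Each bears one hydrogen and is bonded to a carbonyl carbon of the ring, and the two carbonyl carbons are linked through the ring oxygen. H4 arrives at C12 and H7 at C2, one hydrogen on each alkene carbon. No bond to the chlorine or to any oxygen changes. The six-membered ring is now the benzene ring of chlorobenzene, and C12-C2 drops to a single bond, which leaves C2 and C12 as the two methylene carbons of succinic anhydride. Both barriers are electronic energies in the gas phase, counted from the separated molecules, on geometries from B3LYP-D3(BJ)/def2-SVP. This step's barrier reads 28.9 kcal/mol at M06-2X/def2-TZVP and 30.0 kcal/mol at ωB97M-V/def2-TZVP, a move by +1.1 kcal/mol. Eight of ten of the 33 steps of its class computed alike show a move between +0.9 kcal/mol and +1.7 kcal/mol, with a median of +1.3 kcal/mol: this step lies inside that span. Add the class's median to a barrier at M06-2X/def2-TZVP: in eight of ten or more of these steps the sum lay within 0.4 kcal/mol of the barrier at ωB97M-V/def2-TZVP; on a next step of the class allow for as much. On this step itself 28.9 kcal/mol with the median added gives 30.2 kcal/mol, 0.2 kcal/mol from the 30.0 kcal/mol at ωB97M-V/def2-TZVP: within that allowance; taken as it is, the barrier at M06-2X/def2-TZVP misses that at ωB97M-V/def2-TZVP by 1.1 kcal/mol; this step is itself among the 33 steps counted.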